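`CC[N+:3](=[CH2:9])[O-:4].C[C:5](CO)=[CH2:1]>>CC[N:3]1[CH2:9][C@@:5](C)(CO)[CH2:1][O:4]1`

`CC[N+:3](=[CH2:9])[O-:4].C[C:5](C(F)(F)F)=[CH2:1]>>CC[N:3]1[CH2:9][C@:5](C)(C(F)(F)F)[CH2:1][O:4]1`

Read from left to right, both reactions drawn here are of one class: each is a 1,3-dipolar cycloaddition of a nitrone to an alkene.

The nitrone is the same in both: the methylene carbon C9 is joined by a double bond to N3, N3 carries an ethyl group and a formal positive charge, and O4, joined to N3 by a single bond, carries a formal negative charge. The alkene keeps one frame as well: the terminal methylene carbon C1 is joined by a double bond to C5, and C5 bears a methyl group. Two bonds form in each reaction, C9-C5 and O4-C1, while C9-N3 and C5-C1 each drop to a single bond. Every atom of the two reactants ends up in the product. The one group that is changed is the second substituent on C5: a hydroxymethyl group in the hydroxymethyl member, a trifluoromethyl group in the trifluoromethyl member. It stands directly on a reacting atom, the carbon that receives the new bond C9-C5. Each product is one neutral molecule with a saturated ring of five atoms, running N3, C9, C5, C1, O4 and back to N3. The ethyl group stays on N3, and C5 now carries the methyl group and the changed group as well as its two ring bonds.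

Every barrier below is computed at B3LYP-D3(BJ)/def2-SVP in the gas phase; the zero of both barriers is the separated molecules; both kinds of energy are computed on one set of geometries, optimised at B3LYP-D3(BJ)/def2-SVP, with the harmonic frequencies from there; no lower barrier is named where the two lie within 1.0 kcal/mol; for the free energies every molecule counts as an ideal gas at 1 atm and 298.15 K; two freely moving molecules have become one body at the saddle point, which trades translation and rotation for vibration, and the free energy counts this trade where the electronic energy does not.

In electronic energy the barrier is 9.9 kcal/mol for the hydroxymethyl member and 6.4 kcal/mol for the trifluoromethyl member: the trifluoromethyl member has the lower barrier, by 3.5 kcal/mol.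

In free energy one finds a barrier of 24.4 kcal/mol for the hydroxymethyl member and of 21.2 kcal/mol for the trifluoromethyl member; the trifluoromethyl member's is the lower by 3.2 kcal/mol.

Between electronic energy and free energy the two barriers move by +14.5 kcal/mol (the hydroxymethyl member) and +14.8 kcal/mol (the trifluoromethyl member): the gap (the trifluoromethyl member's barrier less the hydroxymethyl member's) goes from -3.5 kcal/mol to -3.2 kcal/mol and so moves by 0.3 kcal/mol.

With 211 pairs of 286 reactions of this class counted, a gap moves by 0.5 kcal/mol in the median where a barrier moves by 14.6 kcal/mol (sizes alone), and by 0.8 kcal/mol or less in eight pairs of ten; counted over the 136 pairs whose gap is called in electronic energy: the same order in free energy in 116, the other order in none, too close to call in 20; this pair is among those counted.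

If a further pair of this class is in question, the gap in electronic energy carries over to free energy as it is, within 0.8 kcal/mol in eight cases of ten; the barriers themselves move at least twice as far: 14.6 kcal/mol in the median against 0.5 kcal/mol; how true the harmonic treatment is lies outside these numbers.

This pair's gap moves by 0.3 kcal/mol, within the allowance of 0.8 kcal/mol; the pair's order holds: the trifluoromethyl member has the lower barrier in electronic energy and in free energy.

How often such an estimate holds was counted on some computed cases of the class; for further cases it may hold less often.

The members are compared by their endo transition states, and the exo ones are left out. Endo and exo go by the alkene's methyl group here, and not by the group that is varied.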